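How high is the barrier of the step `O=C[C:5]([CH:7]=[CH2:2])=[CH2:6].Clc1ccccc1[CH:3]=[O:8]>>O=C[C:5]1=[CH:7][CH2:2][O:8][C@@H:3](c2ccccc2Cl)[CH2:6]1` at each level of theory applied to its saddle point, and what reaction energy goes with each?

The ring of atoms in which the bonds change runs, at the saddle point, through C6, C5, C7, C2, O8, C3 and back to C6: the reacting atoms form a ring of six atoms, and the transition state is exo. The structures show what has to happen. The left-hand molecule is a chain of four carbons, C6, C5, C7 and C2, with double bonds at C6-C5 and C7-C2 and a formyl group on C5. The other molecule holds the carbon-oxygen double bond C3-O8, and C3 bears a chlorophenyl ring, its chlorine on the carbon next to the point of attachment. C6-C3 forms and C2-O8 forms, two new bonds. C3-O8 drops to a single bond, C6-C5 drops to a single bond and C7-C2 drops to a single bond, while C5-C7 rises to a double bond. The drawn product is a six-membered ring of five carbons and the oxygen O8.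

As drawn, from left to right, this step is a hetero-Diels-Alder reaction of a diene with a heterodienophile.

The saddle point and the minima on both sides were optimised at B3LYP-D3(BJ)/def2-SVP, and each other level named below is a single point on those geometries. How high does the saddle point lie above the two separated molecules? What reaction energy belongs to the step? By how much, and in which direction, does each further level shift the barrier against the geometry's own level?

Unless something else is named, barriers are counted from the separated molecules and given in electronic energy, in the gas phase, at B3LYP-D3(BJ)/def2-SVP.

For the climb to the saddle point the calculation gives a barrier of 18.7 kcal/mol in electronic energy above the separated molecules at B3LYP-D3(BJ)/def2-SVP in the gas phase. For the step as a whole the computed result is a -28.8 kcal/mol reaction energy in electronic energy between the separate, relaxed molecules of the two sides at B3LYP-D3(BJ)/def2-SVP in the gas phase.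

The second level is M06-2X/def2-TZVP. Its single point yields a barrier of 23.9 kcal/mol in electronic energy above the separated molecules at M06-2X/def2-TZVP//B3LYP-D3(BJ)/def2-SVP in the gas phase. For the whole step it yields a -30.6 kcal/mol reaction energy in electronic energy between the separate, relaxed molecules of the two sides at M06-2X/def2-TZVP//B3LYP-D3(BJ)/def2-SVP in the gas phase. Set against B3LYP-D3(BJ)/def2-SVP, M06-2X/def2-TZVP//B3LYP-D3(BJ)/def2-SVP raises the barrier, counted from the separated molecules, by 5.2 kcal/mol; both barriers are in electronic energy in the gas phase.

The third level is PBE0-D3(BJ)/def2-SVP. Its single point comes to a barrier of 16.7 kcal/mol in electronic energy above the separated molecules at PBE0-D3(BJ)/def2-SVP//B3LYP-D3(BJ)/def2-SVP in the gas phase. The whole step comes to a -37.8 kcal/mol reaction energy in electronic energy between the separate, relaxed molecules of the two sides at PBE0-D3(BJ)/def2-SVP//B3LYP-D3(BJ)/def2-SVP in the gas phase. Set against B3LYP-D3(BJ)/def2-SVP, PBE0-D3(BJ)/def2-SVP//B3LYP-D3(BJ)/def2-SVP lowers the barrier, counted from the separated molecules, by 2.0 kcal/mol; both barriers are in electronic energy in the gas phase.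

The fourth level, PBE0-D3(BJ)/def2-TZVP, keeps the functional of the third and takes another basis set. Its single point assigns the saddle point a barrier of 19.0 kcal/mol in electronic energy above the separated molecules at PBE0-D3(BJ)/def2-TZVP//B3LYP-D3(BJ)/def2-SVP in the gas phase. The whole step receives a -33.3 kcal/mol reaction energy in electronic energy between the separate, relaxed molecules of the two sides at PBE0-D3(BJ)/def2-TZVP//B3LYP-D3(BJ)/def2-SVP in the gas phase. Set against B3LYP-D3(BJ)/def2-SVP, PBE0-D3(BJ)/def2-TZVP//B3LYP-D3(BJ)/def2-SVP moves the barrier, counted from the separated molecules, by 0.3 kcal/mol: the two values count as about the same; both barriers are in electronic energy in the gas phase.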